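`C[N:8]([SiH3:6])[CH:1]=[O:4]`

Both reactants carry a silyl group and a methyl group on N8, and C1 holds N8 and a doubly bonded O4: `CN([SiH3])C=O` for the hydrogen member, `CC(C)C(=O)N(C)[SiH3]` for the isopropyl member. The two reactions as drawn are `C[N:8]([SiH3:6])[CH:1]=[O:4]>>C/[N:8]=[CH:1]/[O:4][SiH3:6]` and `CC(C)[C:1](=[O:4])[N:8](C)[SiH3:6]>>CC(C)/[C:1]([O:4][SiH3:6])=[N:8]\C`. The silyl group moves from nitrogen to oxygen. Si6-O4 forms, Si6-N8 breaks, N8-C1 rises to a double bond and C1-O4 drops to a single bond.

What differs between the two members? One group differs, and it sits on C1: a hydrogen atom in one member, an isopropyl group in the other. C1 gains no new partner and loses none, yet it is bonded to both atoms between which silicon travels.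

What should that group do to the barrier? The forecaster reasoned that the electronic effects of an alkyl group on C1 would roughly cancel. It reasoned that a branched group beside the migrating silyl group should raise the energy of the compact transition state. It assumed that the reactant would already pay part of that penalty. The forecaster expected the hydrogen member to have the lower barrier, with a gap kept in check by those offsets.

The level is ωB97M-V/def2-TZVP//B3LYP-D3(BJ)/def2-SVP in the gas phase and the energies are given in electronic energy, unless something else is named; a barrier is counted from the minimum at the reactant end of the path. The blind forecast that the hydrogen member would have the lower barrier does not hold: the barrier in electronic energy above the minimum at the reactant end of the path at ωB97M-V/def2-TZVP//B3LYP-D3(BJ)/def2-SVP in the gas phase for the isopropyl member, 11.0 kcal/mol, is lower than that for the hydrogen member, 13.9 kcal/mol. The blind forecast of 2.0 kcal/mol for the gap by which the hydrogen member would lie below the other, both barriers taken in electronic energy above the minimum at the reactant end of the path at ωB97M-V/def2-TZVP//B3LYP-D3(BJ)/def2-SVP in the gas phase, came out 4.9 kcal/mol too large. Set side by side, the barrier in electronic energy above the minimum at the reactant end of the path at ωB97M-V/def2-TZVP//B3LYP-D3(BJ)/def2-SVP in the gas phase of the isopropyl member lies 2.9 kcal/mol below that of the hydrogen member.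

How far has each member travelled at its saddle point? Bond orders are Wiberg bond orders in the IAO basis, at B3LYP-D3(BJ)/def2-SVP. The bond to ask about is Si6-O4, the one that forms, and then Si6-N8, the one that breaks. On these two bonds and on how evenly they change, the two members are about the same in the mean share of their change in bond order that the two forming and breaking bonds have made, the share of its change in bond order that Si6-O4 has made, the share of its change in bond order that Si6-N8 has made and the synchronicity, all at the transition state. Along the path, the transition state is central in both members.

Where does the step end? Both paths finish with silicon on oxygen and a carbon-nitrogen double bond, and the reaction energy in electronic energy between the minima at the two ends of the path at ωB97M-V/def2-TZVP//B3LYP-D3(BJ)/def2-SVP in the gas phase for the hydrogen member, 2.6 kcal/mol, is lower than that for the isopropyl member, 3.9 kcal/mol.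

How far does the difference in barrier hang on the method? The calculation also shows a barrier for the hydrogen member of 16.5 kcal/mol in electronic energy above the minimum at the reactant end of the path at B3LYP-D3(BJ)/def2-SVP in the gas phase, and beside it a barrier for the isopropyl member of 13.2 kcal/mol in electronic energy above the minimum at the reactant end of the path at B3LYP-D3(BJ)/def2-SVP in the gas phase.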